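The bonds to be made and broken in `[cH:5]1[cH:10][n:3][n:7][cH:11][n:1]1.CC(C)(C)/[CH:4]=[CH:2]/[N+](=O)[O-]>>CC(C)(C)[C@H:4]1[C@@H:10]2[CH:5]=[N:1][C@@H:11]([N:7]=[N:3]2)[C@@H:2]1[N+](=O)[O-]` are named by its atom labels: C10-C4 and C11-C2 form, and no pair of atoms loses its bond outright. The step drawn here, read from left to right, is a Diels-Alder reaction of an azine with an alkene or allene. The azine on the left is a triazine, `[cH:5]1[cH:10][n:3][n:7][cH:11][n:1]1`: a six-membered ring of the carbon atoms C5, C10 and C11 and the nitrogen atoms N1, N3 and N7, with N3 and N7 bonded to each other. C10 and C11 stand opposite each other in this ring. The alkene is `CC(C)(C)/[CH:4]=[CH:2]/[N+](=O)[O-]`, with its double bond C4-C2 drawn trans. The tert-butyl group stands on C4, the end that bonds to C10, and the nitro group on C2, the end that bonds to C11. C10 and C11 each carry one hydrogen. C4-C2 drops to a single bond. In the former triazine ring, C10-N3, N7-C11, C5-C10 and C11-N1 drop to single bonds, while N3-N7 and C5-N1 rise to double bonds. The sole species on the right is the bicyclic product `CC(C)(C)[C@@H:4]1[C@@H:2]([N+](=O)[O-])[C@H:11]2[N:1]=[CH:5][C@@H:10]1[N:3]=[N:7]2`, in which C10 and C11 are the bridgehead atoms. Three bridges of two atoms each connect them: C4 and C2, N3 and N7, C5 and N1. The product is drawn with a defined configuration at C2, C4, C10 and C11. The class is one in which two molecules become one; for both reaction energies the reactant side's energy is taken off the product side's: a difference between the separate, relaxed molecules of the two sides; energies, geometries and harmonic frequencies alike come from B3LYP-D3(BJ)/def2-SVP, gas phase. This step's reaction energy is -12.7 kcal/mol in electronic energy and -8.7 kcal/mol with zero-point energy: a correction of +4.0 kcal/mol. Joining two molecules into one turns part of their free motion into vibrations; each vibration holds zero-point energy even at absolute zero, and the product side carries more of that energy. For the 22,029 computed steps of whatever class in which two molecules become one, the largest with 28 non-hydrogen atoms, the median of the corrections is +4.5 kcal/mol and four in five fall between +3.4 kcal/mol and +5.6 kcal/mol; for a step whose class is not counted, that gives: electronic reaction energy plus 4.5 kcal/mol, margin 1.1 kcal/mol. That count is mostly of cycloadditions, though, and a whole class of any kind can lie outside its margin. Counting this class alone, 586 steps give a median correction of +4.1 kcal/mol, four in five between +3.6 kcal/mol and +4.6 kcal/mol; the step told here stands inside that range. The reaction energy with zero-point energy of a further step of this class is estimated by its electronic reaction energy plus 4.1 kcal/mol, the margin being 0.5 kcal/mol, that range's farthest reach from its median; the margins told here describe the correction's spread, not the reaction energy's accuracy. This step by the coarser rule: -8.2 kcal/mol, against -8.7 kcal/mol from the calculation, a gap of 0.5 kcal/mol, inside that rule's margin of 1.1 kcal/mol. By the class's median, -12.7 kcal/mol plus 4.1 kcal/mol, the estimate for this step is -8.6 kcal/mol: a gap of 0.1 kcal/mol to the computed -8.7 kcal/mol, inside the class's margin of 0.5 kcal/mol; on this step the class's rule is the closer of the two.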